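For the step `C[c:5]1[n:10][cH:8][cH:11][n:6][n:9]1.C[Se][CH:3]=[CH2:7]>>C[Se][C@@H:3]1[C@H:11]2[CH:8]=[N:10][C@:5](C)([N:9]=[N:6]2)[CH2:7]1`, what barrier does each level of theory give, and how far does the number differ from level to level?

Two bonds have to be made, C5-C7 and C11-C3, and no bond breaks outright. C5 carries the methyl group of the six-membered ring, and C11 carries a hydrogen; these two ring atoms lie three bonds apart, whichever way round the ring one counts. C3 carries the selenium atom with its methyl group, and C7 is the methylene end of the alkene. The remaining changes are changes of bond order. C7-C3 drops to a single bond. In the ring, C5-N9, N6-C11, C5-N10 and C8-C11 each drop to a single bond, and N9-N6 and N10-C8 each rise to a double bond. In the product, C5 and C11 are joined by three bridges of two atoms each: N9 and N6, N10 and C8, C7 and C3.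

The step drawn here, read from left to right, is a Diels-Alder reaction of an azine with an alkene.

The saddle point of this step and the minima on both sides were optimised at B3LYP-D3(BJ)/def2-SVP; every other level here is a single point on those geometries. What does going to each other level do to the barrier? How high does the barrier stand at each level, and what reaction energy goes with each? Unless something else is named, an energy here is an electronic energy at B3LYP-D3(BJ)/def2-SVP in the gas phase, and a barrier is counted from the separated molecules.

Take the other levels one name after another. In electronic energy in the gas phase, the change from B3LYP-D3(BJ)/def2-SVP to B3LYP/6-31G(d)//B3LYP-D3(BJ)/def2-SVP raises the barrier, counted from the separated molecules, by 10.1 kcal/mol. Next in line, in electronic energy in the gas phase, the change from B3LYP-D3(BJ)/def2-SVP to M06-2X/def2-TZVP//B3LYP-D3(BJ)/def2-SVP raises the barrier, counted from the separated molecules, by 3.8 kcal/mol. Then, in electronic energy in the gas phase, the change from B3LYP-D3(BJ)/def2-SVP to ωB97M-V/def2-TZVP//B3LYP-D3(BJ)/def2-SVP raises the barrier, counted from the separated molecules, by 3.8 kcal/mol. Two levels remain, which share one functional and differ in basis set. For the first of these, in electronic energy in the gas phase, the change from B3LYP-D3(BJ)/def2-SVP to ωB97X-D/def2-SVP//B3LYP-D3(BJ)/def2-SVP raises the barrier, counted from the separated molecules, by 3.2 kcal/mol. For the second, in electronic energy in the gas phase, the change from B3LYP-D3(BJ)/def2-SVP to ωB97X-D/def2-TZVP//B3LYP-D3(BJ)/def2-SVP raises the barrier, counted from the separated molecules, by 6.8 kcal/mol.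

How high is the barrier itself at each level, taken in the same order? On the geometries optimised at B3LYP-D3(BJ)/def2-SVP, the saddle point's and those of the minima on both sides, the barrier in electronic energy above the separated molecules in the gas phase comes to 17.2 kcal/mol at B3LYP-D3(BJ)/def2-SVP, 27.3 kcal/mol at B3LYP/6-31G(d), 21.0 kcal/mol at M06-2X/def2-TZVP, 21.0 kcal/mol at ωB97M-V/def2-TZVP, 20.4 kcal/mol at ωB97X-D/def2-SVP and 24.0 kcal/mol at ωB97X-D/def2-TZVP.

Now the reaction energies, in the same order of levels, starting from the level of the geometries. The step comes with a -13.9 kcal/mol reaction energy in electronic energy between the separate, relaxed molecules of the two sides at B3LYP-D3(BJ)/def2-SVP in the gas phase. The next level gives a -5.5 kcal/mol reaction energy in electronic energy between the separate, relaxed molecules of the two sides at B3LYP/6-31G(d)//B3LYP-D3(BJ)/def2-SVP in the gas phase. Next comes a -14.2 kcal/mol reaction energy in electronic energy between the separate, relaxed molecules of the two sides at M06-2X/def2-TZVP//B3LYP-D3(BJ)/def2-SVP in the gas phase. Then stands a -17.5 kcal/mol reaction energy in electronic energy between the separate, relaxed molecules of the two sides at ωB97M-V/def2-TZVP//B3LYP-D3(BJ)/def2-SVP in the gas phase. The fifth level gives a -18.7 kcal/mol reaction energy in electronic energy between the separate, relaxed molecules of the two sides at ωB97X-D/def2-SVP//B3LYP-D3(BJ)/def2-SVP in the gas phase. The sixth closes the series with a -13.8 kcal/mol reaction energy in electronic energy between the separate, relaxed molecules of the two sides at ωB97X-D/def2-TZVP//B3LYP-D3(BJ)/def2-SVP in the gas phase.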